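What has to happen to the bonds in `O[C@@H]1C[O:6][CH2:9]C1>>[H][H].O[C@@H]1C[O+:6]=[C-:9]C1`, and how high is the barrier of that step?

Begin with the bonds to be made and broken: H9a-H9b, C9-H9a, C9-H9b and C9-O6. The bonds that change in this step: a hydrogen-hydrogen bond forms, two carbon-hydrogen bonds break and a carbon-oxygen single bond becomes a double bond; the members of its class, steps that start from one molecule, drawn from two public data sets and recomputed here, share this pattern. The class takes in which changing bonds share an atom and leaves out all else in a structure; in size the members go up to 8 non-hydrogen atoms.

Now read the drawing. The reactant is a tetrahydrofuran that bears a hydroxyl group: a saturated ring of five atoms, four carbons and one oxygen, with the hydroxyl group on one ring carbon. The ring oxygen is O6, which has two single bonds to carbon and no formal charge. Its neighbour C9 is a methylene carbon that bears H9a and H9b. A further methylene carbon links C9 to the hydroxyl-bearing carbon, and another links that carbon to O6. At the saddle point C9, H9a and H9b form a ring of three atoms, and O6 lies outside it. The products are a hydrogen molecule made of H9a and H9b, and a ring in which C9 bears no hydrogen and carries a formal negative charge, with a double bond to O6, which carries a formal positive charge.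

In this class one molecule passes through the saddle point; its barriers here are measured from the minimum at the reactant end of the path, at B3LYP-D3(BJ)/def2-SVP, on that level's own geometries and harmonic frequencies, the gas ideal at 1 atm, 298.15 K. To reach a free energy of activation the electronic barrier is corrected for zero-point energy, for thermal enthalpy and, through minus the temperature times its change, for entropy. For this step the calculation gives 86.5 kcal/mol in electronic energy and 79.6 kcal/mol in free energy: its correction is -6.9 kcal/mol. One molecule keeps its translation and nearly all its rotation: the entropy term alone comes to -0.2 kcal/mol. Over 64 counted steps of the class: a median correction of -6.5 kcal/mol, -7.2 kcal/mol to -6.1 kcal/mol for four in five; this step's correction lies inside that range. To estimate a further step of this class, take 6.5 kcal/mol off its electronic barrier and expect to be within 0.7 kcal/mol, as for at least four in five counted steps. What the median correction gives here, 80.0 kcal/mol, misses the computed 79.6 kcal/mol by 0.4 kcal/mol: inside the margin.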